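Start with the groups that sit on the reacting atoms, and keep the whole step in front of you: `CS[C:6]1=[CH:5][C@@H:7]2[O:11][C:9](=O)[C@@:4]1(F)[CH:3]=[CH:2]2>>O=[C:9]=[O:11].CS[c:6]1[c:4](F)[cH:3][cH:2][cH:7][cH:5]1`. What does C4 carry? It carries a fluorine atom, and it is bonded to C3, to C6 and to C9, the carbon with the doubly bonded oxygen. What sits on C6, right next to it? A methylthio group, attached through sulfur, and C6 is joined by a double bond to C5, which bears a hydrogen. At the other bridgehead, C7 bears a hydrogen and is bonded to the ring oxygen O11, to C5 and to C2. C2 and C3 each bear a hydrogen and are joined by a double bond.

The step drawn here, read from left to right, is a retro-Diels-Alder loss of carbon dioxide from the bicyclic adduct of a 2-pyrone and an alkyne.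

What does the reactant look like as a framework? Three bridges of two atoms each run between C4 and C7: C6 and C5, C3 and C2, and C9 and O11. The third bridge is the ester link, with C9 holding its doubly bonded oxygen and O11 tying it to C7. Which bonds have to go? Two of them: C4-C9 breaks and C7-O11 breaks. These are the two bonds that tie the ester bridge to the bridgeheads, and the drawing has no new bond between atoms that were apart.

What leaves? C9, O11 and the other oxygen go off as carbon dioxide, `O=[C:9]=[O:11]`. In that molecule, O11-C9 rises to a double bond. What stays? The six carbons C2, C3, C4, C5, C6 and C7 remain as one ring, and in `CS[c:6]1[cH:5][cH:7][cH:2][cH:3][c:4]1F` that ring is a benzene ring. The fluorine on C4 and the methylthio group on C6 stand on neighbouring ring carbons, as they did in the reactant, and the other four ring carbons each bear a hydrogen. The two breaking bonds differ as drawn: C4-C9 runs from a carbon bearing fluorine to the carbonyl carbon, and C7-O11 runs from a carbon bearing hydrogen to the ring oxygen.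

How far a bond has come means the share that it has made of its change in Wiberg bond order between the path's two ends; energies are electronic, at B3LYP-D3(BJ)/def2-SVP, in the gas phase, counted from the minimum at the reactant end of the path. The step has a barrier of 12.3 kcal/mol and a reaction energy of -54.8 kcal/mol. The saddle point has C4-C9 at 1.74 Å (bond order 0.64) and C7-O11 at 1.93 Å (bond order 0.44). At the saddle point the two breaking bonds have come 38% of their way on the mean; its class, 372 steps computed alike, has a median of 39%, with eight of ten from 36% to 41%: this step lies inside that span. These steps split at their median reaction energy, -53.4 kcal/mol: the more downhill half has its saddle points at a median of 39%, the other half at 39%: within a point of each other: in this class the two halves do not part; this step is of the more downhill half. Beside two other classes computed alike, from the most downhill on, each with its median reaction energy and the median of how far the bonds have come at its saddle points: this step's own class, 372 steps: -53.4 kcal/mol, 39%; 48 steps of the kind an uncatalysed four-centre hydrosilylation of an imine: -28.6 kcal/mol, 46%; 328 steps of the kind a loss of carbon monoxide from a furan-2,3-dione to an alpha-oxoketene: +19.0 kcal/mol, 68%. In 0 of every 100 steps of this step's class the bond that stands in C4-C9's place is further along at the saddle point than the one in C7-O11's, in 83 the other way round; in 17 the two are level or no call can be made; in this step C7-O11 is the further along. In this step's class the bonds have come within 3 points of the class's median in eight of ten or more of the steps: so much to allow for on a next step of the class.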